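In `C=[CH:8][CH:9]=O.N[OH:3]>>C=[CH2:8].N[O:3][CH:9]=O`, H3-C8 and O3-C9 form, while O3-H3 and C9-C8 break. This step is classed by the bonds that change in it: a carbon-hydrogen bond forms, a carbon-oxygen bond forms, a carbon-carbon bond breaks and a hydrogen-oxygen bond breaks; the other members are steps that start from two molecules, taken from a public data set and computed anew, that share this pattern. In the steps of one class the same bonds change and the same ones share an atom; the members have at most 10 non-hydrogen atoms.

What are the two molecules? The first is propenal, a chain of three carbons: a methylene end is double-bonded to C8, and C8 is joined by a single bond to C9, the aldehyde carbon. The second is hydroxylamine, with an amino group on O3 and H3 as the hydrogen of its hydroxyl group.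

What sits at the reacting atoms? C8 bears one hydrogen and the methylene end besides C9. C9 bears one hydrogen and a doubly bonded oxygen besides C8. O3 bears the amino nitrogen besides H3, and H3 has no other partner.

How do the reacting atoms stand to one another at the saddle point? There H3, C8, C9 and O3 form a ring of four atoms.

What is new in the products? C8 now bears the former H3, and that carbon and the methylene end make up ethene. O3 now bears C9, and the formyl group on that oxygen makes the second product a formate ester of hydroxylamine.

Barriers from the separated molecules, in electronic energy, in the gas phase, on geometries optimised at B3LYP-D3(BJ)/def2-SVP. Between M06-2X/def2-TZVP and ωB97M-V/def2-TZVP this step's barrier moves by -0.5 kcal/mol: from 63.8 kcal/mol to 63.3 kcal/mol. In its class, 69 steps computed alike, the same change comes to -0.3 kcal/mol in the median and to between -1.3 kcal/mol and +0.2 kcal/mol in eight of ten: this step lies inside that span. The class's median move is small, -0.3 kcal/mol, so it is the allowance that counts; for a next step computed alike expect the barrier at ωB97M-V/def2-TZVP within 1.0 kcal/mol of its barrier at M06-2X/def2-TZVP plus the class's median: in the class itself that held for eight of ten or more of the steps. Taken as it is, this step's barrier at M06-2X/def2-TZVP misses the one at ωB97M-V/def2-TZVP by 0.5 kcal/mol; the sum with the median, 63.5 kcal/mol, is 0.2 kcal/mol off, within the allowance. This step is itself among the 69 steps counted.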